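`Clc1cccc[c:1]1[S@@+:7]([CH2-:8])[CH2:5][CH3:4]`

The sulfur S7 of `[CH2-:8][S@@+:7]([CH2:5][CH3:4])[c:1]1ccccc1Cl` carries three groups: a benzene ring bonded through C1, with a chlorine on the ring carbon next to C1; an ethyl group bonded through its methylene carbon C5; and a methylene carbon, C8, that bears the formal negative charge, while S7 bears the formal positive one. The hydrogen H4 is one of the three hydrogens on C4, the methyl end of the ethyl group, and C4 is bonded to C5. The whole step as drawn is `Clc1cccc[c:1]1[S@@+:7]([CH2-:8])[CH2:5][CH3:4]>>Clc1cccc[c:1]1[S:7][CH3:8].[CH2:5]=[CH2:4]`. The step drawn here, read from left to right, is an alpha',beta elimination of a free sulfonium ylide over five centres, the ylide carbon taking the beta hydrogen, giving an alkene and a sulfide. The H4-C8 bond forms and the H4-C4 bond breaks. The C5-S7 bond breaks as well, which takes the two-carbon group off the sulfur. At the saddle point, H4, C4, C5, S7 and C8 form a ring of five atoms, and C1 lies outside it. The C4-C5 bond rises to a double bond in the alkene `C=C`. In the sulfide `[CH3:8][S:7][c:1]1ccccc1Cl`, C8 is a methyl group on S7, and both atoms are formally neutral. Harmonic frequencies, geometries and energies all come from B3LYP-D3(BJ)/def2-SVP, gas phase; both barriers are heights above the reactant at its lowest located minimum; throughout this class one molecule passes through the saddle point. No vibration is ever at rest; what all of them keep at absolute zero is the zero-point energy, and its change enters the barrier. The electronic barrier of this step, 12.9 kcal/mol, becomes 10.6 kcal/mol with zero-point energy: the correction amounts to -2.3 kcal/mol. Over 62 counted steps of the class: a median correction of -2.2 kcal/mol, -2.4 kcal/mol to -1.9 kcal/mol for four in five; this step's correction lies inside that range. An estimate for a further step of the class: its electronic barrier with 2.2 kcal/mol taken off, give or take 0.3 kcal/mol; at least four counted steps in five bear that out. Checked on this step itself: 10.7 kcal/mol from the rule, 10.6 kcal/mol from the calculation, a distance of 0.1 kcal/mol, inside the margin. On the same geometries the more reliable ωB97M-V/def2-TZVP gives this step an electronic barrier of 21.6 kcal/mol.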